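The bonds to be made and broken, named by their atom labels, stand in the reaction as drawn: `CC(=O)C1(C(C)=O)C[CH:2]([S@@:7](C)=[O:9])[CH2:6]1>>CC(=O)C1(C(C)=O)C[CH:2]=[CH:6]1.C[S:7][OH:9]`. As drawn, from left to right, this step is a sulfoxide syn elimination. One bond forms, H6-O9, and two break, H6-C6 and C2-S7. The reactant is a cyclobutane, a ring of four carbons. One ring carbon bears two acetyl groups; on one side of it stands C6, a methylene carbon that holds H6, and on the other side an unlabelled methylene carbon. C2 lies between C6 and that unlabelled methylene, and bears one hydrogen and the sulfur S7. S7 carries a methyl group and O9, which is drawn doubly bonded to it, and the drawing fixes the configuration at sulfur. C6-C2 rises to a double bond. One product is a cyclobutene with C2 and C6 as its alkene carbons. The other is methanesulfenic acid, in which S7 bears the methyl group and a single bond to O9, and O9 bears the former H6. Every barrier is taken from the reactant at its lowest located minimum; barriers are told in electronic energy, at B3LYP-D3(BJ)/def2-SVP; every structure stays as optimised in the gas phase; a solvent model changes the energy alone. In the gas phase this step's barrier is 29.1 kcal/mol; in a conductor-like polarizable continuum model of acetonitrile it is 31.4 kcal/mol; that makes a shift of +2.3 kcal/mol. Across the 127 steps counted in this class, the same change of medium shifts the barrier by +2.0 kcal/mol in the median, and by +0.8 kcal/mol to +3.0 kcal/mol in eight of ten; this step does not belong to those counted and lies within that span. When a further step of the class is taken up, to get the barrier in the conductor-like model of acetonitrile, add 2.0 kcal/mol to the one in the gas phase, the margin being 1.2 kcal/mol, the span's greatest distance from the median; such a margin leaves the continuum model's own error aside; more than half of the median shift is margin here (1.2 kcal/mol of 2.0 kcal/mol): the direction carries to a further step, the size much less so. This step's barrier by the rule is 29.1 kcal/mol plus 2.0 kcal/mol, which is 31.1 kcal/mol; in the conductor-like model of acetonitrile the calculation finds 31.4 kcal/mol, a distance of 0.3 kcal/mol, inside the margin; had nothing been added, 2.3 kcal/mol would lie between the two. The def2-SVP basis is too small for the bonds of oxidised sulfur. On the same geometries the more reliable ωB97M-V/def2-TZVP gives this step a gas-phase barrier of 41.0 kcal/mol.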